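Two partners here: `C=C/[CH:8]=[N+:2](/C)[O-:3]` and `C[C:1](C(F)(F)F)=[CH2:7]`. On the first, C8 carries a vinyl group and one hydrogen and is double-bonded to N2. N2 carries a methyl group and O3, with the formal positive charge on N2 and the formal negative charge on O3. On the second, C1 carries a methyl group and a trifluoromethyl group, and C7 at the other end of the double bond is a bare methylene. So one alkene end has two groups on it and the other has just hydrogens.

The dipole offers two ends, C8 and O3, and the alkene offers two ends, C1 and C7, which gives the fork. With the substituted carbon at carbon, C8-C1 forms and O3-C7 forms. With the substituted carbon at oxygen, C8-C7 forms and O3-C1 forms. Either way C8-N2 drops to a single bond, C1-C7 drops to a single bond, and a five-membered ring closes. Each connection comes in an endo and an exo form, with the methyl group as the reference group, which makes four paths. The endo substituted carbon at carbon path leads to `C=C[C@H]1N(C)OC[C@@]1(C)C(F)(F)F`, the exo substituted carbon at carbon path to `C=C[C@H]1N(C)OC[C@]1(C)C(F)(F)F`, the endo substituted carbon at oxygen path to `C=C[C@H]1C[C@@](C)(C(F)(F)F)ON1C`, and the exo substituted carbon at oxygen path to `C=C[C@H]1C[C@](C)(C(F)(F)F)ON1C`.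

What should the structures alone suggest? The forecaster reasoned that the carbon-carbon bond would be the more demanding one to build, and that it would go more readily to the open C7 than to C1. The forecaster thought that the small oxygen end would tolerate the substituted carbon better. The forecaster argued that the trifluoromethyl group would pull density from C1, and that C7 would be the natural site for C8. Both paths with the substituted carbon at oxygen should then lie below both paths with it at carbon. Within each pair, the exo path should lie below the endo path. The forecaster expected that the endo arrangement would cost repulsion, and that this cost would be greatest with C1 bonding to C8.

What follows is electronic energy at ωB97M-V/def2-TZVP on geometries from B3LYP-D3(BJ)/def2-SVP in the gas phase, with each barrier counted from the separated molecules, wherever nothing else is named. As for the four barriers, the blind forecast that the barriers would rise in the order the exo substituted carbon at oxygen path, the endo substituted carbon at oxygen path, the exo substituted carbon at carbon path and the endo substituted carbon at carbon path holds as far as the calculation tells them apart: in rising order of the barrier in electronic energy above the separated molecules at ωB97M-V/def2-TZVP//B3LYP-D3(BJ)/def2-SVP in the gas phase: the exo substituted carbon at oxygen path, 13.2 kcal/mol; the exo substituted carbon at carbon path, 14.5 kcal/mol, and the endo substituted carbon at oxygen path, 14.8 kcal/mol, about the same; the endo substituted carbon at carbon path, 18.0 kcal/mol.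

Now the transition states, one at a time. The bond orders are of Wiberg's kind, in the IAO basis, at B3LYP-D3(BJ)/def2-SVP. Take the two paths with the substituted carbon at carbon. The endo one has C8-C1 at 2.24 Å and O3-C7 at 1.93 Å at the transition state of the endo substituted carbon at carbon path. C8-C1 has covered 40% of the way to its product bond order, and O3-C7 has covered 49% of the way to its product bond order. Its exo partner has C8-C1 at 2.27 Å and O3-C7 at 1.89 Å at the transition state of the exo substituted carbon at carbon path. C8-C1 has covered 38% of the way to its product bond order, and O3-C7 has covered 51% of the way to its product bond order.

Now the two paths with the substituted carbon at oxygen, where the labels change partners. The endo one has C8-C7 at 2.14 Å and O3-C1 at 2.06 Å at the transition state of the endo substituted carbon at oxygen path. C8-C7 has covered 44% of the way to its product bond order, and O3-C1 has covered 39% of the way to its product bond order. Its exo partner has C8-C7 at 2.12 Å and O3-C1 at 2.06 Å at the transition state of the exo substituted carbon at oxygen path. C8-C7 has covered 45% of the way to its product bond order, and O3-C1 has covered 38% of the way to its product bond order. The transition state is central in all four paths.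

Next, the two exo paths side by side. In the calculation, the exo substituted carbon at oxygen path is favoured over the exo substituted carbon at carbon path, of the paths computed. For this pair, the barrier in electronic energy above the separated molecules at ωB97M-V/def2-TZVP//B3LYP-D3(BJ)/def2-SVP in the gas phase of the exo substituted carbon at carbon path lies 1.3 kcal/mol above that of the exo substituted carbon at oxygen path. Across all four, the calculation has a range of 4.8 kcal/mol between the lowest and the highest value of the barrier in electronic energy above the separated molecules at ωB97M-V/def2-TZVP//B3LYP-D3(BJ)/def2-SVP in the gas phase in the series.

Turning to the products, the calculation places them in rising order of the reaction energy in electronic energy between the separate, relaxed molecules of the two sides at ωB97M-V/def2-TZVP//B3LYP-D3(BJ)/def2-SVP in the gas phase: the exo substituted carbon at oxygen path, -33.2 kcal/mol, and the endo substituted carbon at oxygen path, -33.1 kcal/mol, about the same; the endo substituted carbon at carbon path, -29.2 kcal/mol; the exo substituted carbon at carbon path, -27.6 kcal/mol. Does the reaction energy go along with the barrier here? Among the four paths, in three of the four pairs that differ in both, the lower barrier in electronic energy above the separated molecules at ωB97M-V/def2-TZVP//B3LYP-D3(BJ)/def2-SVP in the gas phase goes with the lower reaction energy between the separate, relaxed molecules of the two sides, in the other one with the higher; in one further pair the barrier differs though the reaction energy does not.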